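`COC(=O)[N-:9]/[N+:6](C)=[N:4]/C.CO[C:1]#[CH:2]>>COC(=O)[N:9]1[N:6](C)[N:4](C)[CH:2]=[C:1]1OC`

`COC(=O)[N-:9]/[N+:6](C)=[N:4]/C.FC(F)(F)[C:1]#[CH:2]>>COC(=O)[N:9]1[N:6](C)[N:4](C)[CH:2]=[C:1]1C(F)(F)F`

As drawn, from left to right, either reaction is a 1,3-dipolar cycloaddition of an azimine to an alkyne.

Common to the methoxy member and the trifluoromethyl member is the azimine, an open chain of three nitrogen atoms. N6 stands in the middle, carries a methyl group and a formal positive charge, and is double-bonded to N4, which carries a second methyl group. N9, at the other end of the chain, carries the formal negative charge and an ester group, a methoxycarbonyl unit bound through its carbonyl carbon. Also common is the terminal alkyne carbon C2, which carries one hydrogen and is triply bonded to C1. The same two bonds form in both members: N4-C2 and N9-C1. The five atoms N9, N6, N4, C2 and C1 thereby close a ring. No bond breaks as drawn. N4-N6 drops to a single bond, and C2-C1 drops to a double bond. The one change between the members is the group on C1: a methoxy group, bound through oxygen, in the methoxy member, and a trifluoromethyl group, bound through carbon, in the trifluoromethyl member. C1 is an atom that gains a bond, and the changed group stands directly on it. The products are neutral five-membered rings of three nitrogen atoms and two carbon atoms, with methyl groups on N4 and N6, the ester group on N9, hydrogen on C2, and the methoxy or trifluoromethyl group on C1.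

A gap is called only where it is larger than 1.0 kcal/mol; both media use one set of geometries, optimised in the gas phase; either member's barrier starts from the separated molecules; electronic energy and the level B3LYP-D3(BJ)/def2-SVP apply to every barrier here. The barriers in the gas phase are 6.5 kcal/mol for the methoxy member and 3.8 kcal/mol for the trifluoromethyl member; between the two lies a gap of 2.7 kcal/mol, the trifluoromethyl member being the lower. In a conductor-like polarizable continuum model of acetonitrile, the methoxy member has a barrier of 12.3 kcal/mol and the trifluoromethyl member one of 7.7 kcal/mol; the trifluoromethyl member's is the lower by 4.6 kcal/mol. The change from the gas phase to the conductor-like model of acetonitrile moves the methoxy member's barrier by +5.8 kcal/mol and the trifluoromethyl member's by +3.9 kcal/mol; the gap, the trifluoromethyl member's barrier less the methoxy member's, goes from -2.7 kcal/mol to -4.6 kcal/mol: a move of 1.9 kcal/mol. Across 354 counted pairs of 297 reactions in this class, a single barrier moves by a median of 3.7 kcal/mol, the gap of a pair by a median of 1.1 kcal/mol, signs left aside; eight of ten gaps stay within 2.1 kcal/mol; of the 213 pairs with a called gap in the gas phase the order is the same in the conductor-like model of acetonitrile for 173, the other way round for 2 and too close to call for 38; this pair is among those counted. With a further pair of the class in view, the gap in the conductor-like model of acetonitrile is usually found within 2.1 kcal/mol of the gap in the gas phase; the barriers themselves move at least twice as far: 3.7 kcal/mol in the median against 1.1 kcal/mol; none of these numbers says how accurate the continuum model is. The gap of this pair moves by 1.9 kcal/mol, which lies within the 2.1 kcal/mol that covers eight cases of ten; and the order stands: the lower barrier is the trifluoromethyl member's in the gas phase and in the conductor-like model of acetonitrile.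

How often such an estimate holds was counted on some computed cases of the class; for further cases it may hold less often.

With the geometries unchanged, a better level, ωB97M-V/def2-TZVP, gives gas-phase barriers of 14.8 kcal/mol for the methoxy member and 10.8 kcal/mol for the trifluoromethyl member.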